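On seeing the two structures, the forecaster thought first of the bonds that would have to join them. The step as drawn is `c1ccc([CH:5]=[N+:4]=[N-:2])cc1.CC[C:3]#[CH:9]>>CC[C:3]1=[CH:9][N:2]=[N:4][C@H:5]1c1ccccc1`. As drawn, from left to right, this step is a 1,3-dipolar cycloaddition of a diazo compound to an alkyne. Partner A is `[N-:2]=[N+:4]=[CH:5]c1ccccc1`, which bears N2, N4 and C5, and partner B is `[CH:9]#[C:3]CC`, which bears C3 and C9.

The drawing can be read atom by atom. In partner A the chain runs from N2 through N4 to C5, and C5 carries one hydrogen and the phenyl group. Partner B is a terminal alkyne: C9 carries one hydrogen and C3 carries the ethyl group. Two bonds form, C5-C3 and N2-C9, and a five-membered ring closes from C3, C9, N2, N4 and C5. As drawn, C5-N4 drops to a single bond. In the product a double bond joins C3 and C9, another joins N2 and N4, and C5 is a stereocentre.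

The forecaster reasoned that C5 would act as the nucleophilic end of the dipole and N2 as its electrophilic end. The forecaster judged the terminal C9 to be the more accessible site, and the one that a nucleophilic carbon should prefer. It reasoned that the ethyl-bearing C3 would be more hindered. The forecaster expected the pairing of C5 with C3 and N2 with C9 to work against the natural polarity match, and it expected a barrier raised by that mismatch. The forecaster thought that conjugation of the phenyl group with the dipole would raise the barrier further. It expected a large entropic cost to remain in the free energy as well. From those considerations the forecaster inferred a value for the barrier.

The geometry was argued along the same line. The forecaster reasoned that the hindered and mismatched carbon-carbon pairing would leave C5-C3 the longer of the two forming distances, and it expected N2-C9 to be the shorter. The forecaster pictured a ring only partly pyramidalised at the saddle point. The forecaster judged both distances to be still distant from final bond lengths, and it concluded that the transition state would be central.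

Now the geometry of the saddle point. The optimised structure has a C5-C3 distance of 2.27 Å at the transition state. The forecast of 2.45 Å for C5-C3 proved 0.18 Å too long. Across the forming ring lies an N2-C9 distance of 2.24 Å. The forecast of 2.20 Å for N2-C9 proved 0.04 Å too short, which counts as a hit. The finished ring has a C5-C3 distance of 1.51 Å at the product end of the path and an N2-C9 distance of 1.43 Å.

Next come the bonds themselves, and with them a convention. Charges are IAO charges and bond orders are Wiberg bond orders in the IAO basis, at B3LYP-D3(BJ)/def2-SVP. How far have the forming bonds come? The saddle point carries a C5-C3 bond order of 0.29 at the transition state and an N2-C9 bond order of 0.29. C5-C3 stands at 29% of its change in bond order, and N2-C9 stands at 26% of its change in bond order. C5-C3 and N2-C9 are about equally far along at the transition state. Inside the partners the calculation has a C5-N4 bond order of 1.26 at the transition state, a C3-C9 bond order of 2.54 and an N2-N4 bond order of 2.27. On average the two forming bonds stand at 28% of their change in bond order, and the structure has a synchronicity of 0.95 at the transition state. The path runs in one stage. The blind forecast that the transition state would be central does not hold: the saddle point is early.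

The energies remain, and they need their own convention. The setting, unless another is named: free energy (harmonic, 1 M), B3LYP-D3(BJ)/def2-TZVP//B3LYP-D3(BJ)/def2-SVP, the gas phase, with a barrier measured from the complex of the two partners. What does each partner pay to reach the saddle point? The electronic distortion energy of partner A at B3LYP-D3(BJ)/def2-SVP in the gas phase, 18.7 kcal/mol, is larger than that of partner B, 10.0 kcal/mol. Set against these stands an electronic interaction energy of -15.0 kcal/mol between the two distorted partners at the transition state at B3LYP-D3(BJ)/def2-SVP in the gas phase. The step as a whole comes to a reaction energy that comes to -32.9 kcal/mol between the minima at the two ends of the path, in free energy (harmonic, 1 M) at B3LYP-D3(BJ)/def2-TZVP//B3LYP-D3(BJ)/def2-SVP in the gas phase.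

Two barriers close the account. The raw electronic figure is a barrier that comes to 13.6 kcal/mol above the separated molecules, in electronic energy at B3LYP-D3(BJ)/def2-SVP in the gas phase. The calculation then arrives at a barrier that comes to 23.7 kcal/mol above the complex of the two partners, in free energy (harmonic, 1 M) at B3LYP-D3(BJ)/def2-TZVP//B3LYP-D3(BJ)/def2-SVP in the gas phase. The blind forecast of 26.0 kcal/mol for the barrier in free energy (harmonic, 1 M) above the complex of the two partners at B3LYP-D3(BJ)/def2-TZVP//B3LYP-D3(BJ)/def2-SVP in the gas phase proved 2.3 kcal/mol too high. For steps of this kind the more reliable ωB97M-V/def2-TZVP puts the reaction energy about 8 kcal/mol lower than B3LYP-D3(BJ)/def2-TZVP does, which would make it about -41 kcal/mol in free energy for this step.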